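The forecaster thought the terminal alkene looked unactivated, with only a propyl chain on it. It judged the nitrone not strongly polarised. I write the step down before going any further: `COC(=O)C[N+:7](=[CH2:9])[O-:2].CCC[CH:8]=[CH2:6]>>CCC[C@@H:8]1[O:2][N:7](CC(=O)OC)[CH2:9][CH2:6]1`.

As drawn, from left to right, this step is a 1,3-dipolar cycloaddition of a nitrone to an alkene.

Partner A is `[CH2:9]=[N+:7]([O-:2])CC(=O)OC`, which bears O2, N7 and C9, and partner B is `[CH2:6]=[CH:8]CCC`, which bears C6 and C8.

I read the drawing atom by atom. N7 carries the positive charge and O2 the negative one. N7 is double-bonded to C9, a methylene end. N7 also holds a methylene that leads to the ester group. In partner B, C6 is the terminal carbon of the double bond and C8 carries the propyl chain. Two bonds form: C9-C6 and O2-C8. That closes a five-membered ring of O2, N7, C9, C6 and C8. C9-N7 drops to a single bond. C6-C8 drops to a single bond. O2 stays on N7 in the drawing, and the propyl chain stays on C8. The ester-bearing methylene stays on N7. That is what the structures alone give me.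

Now I follow the forecaster from there. The forecaster reasoned that the terminal C6 was the more accessible carbon. It reasoned that C9 carried no substituent. So it expected C9-C6 to be the shorter and more formed bond. The forecaster expected O2-C8 to lag because C8 was the more substituted carbon. It guessed a distance for each of the two. The forecaster pictured long bonds and a ring only partly formed at the transition state. It concluded that the transition state would be early. The forecaster reasoned from that alkene and that nitrone to the barrier. It expected an entropy penalty to go on top, and it guessed a figure.

That is the whole forecast. Now I open the calculation, and I start with geometry. This is the exo path, and the reacting atoms form a ring of five atoms at the saddle point. That saddle point has a single imaginary frequency of 389i cm-1. The path has a single stage. I look at the motion itself: of the stretching of the two forming bonds in the imaginary mode, C9-C6 makes up 70%, and of the stretching of the two forming bonds in the imaginary mode, O2-C8 makes up 30%.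

Now the carbon-carbon contact. The optimised structure has a C9-C6 distance of 2.18 Å at the transition state. The forecast of 2.15 Å for C9-C6 came out 0.03 Å too short, which counts as a hit.

I turn to the oxygen side. The same structure has an O2-C8 distance of 2.18 Å. The forecast of 2.30 Å for O2-C8 came out 0.12 Å too long, which counts as a hit.

Distances alone leave me short of a scale, so I take bond orders. Charges are IAO charges and bond orders are Wiberg bond orders in the IAO basis, at B3LYP-D3(BJ)/def2-SVP. The forming bonds stand at a bond order of 0.39 for C9-C6 at the transition state and a bond order of 0.30 for O2-C8. Around them I read a bond order of 1.36 for C9-N7, a bond order of 1.55 for C6-C8 and a bond order of 1.22 for N7-O2. C9-C6 has made 40% of its change in bond order. O2-C8 has made 32% of its change in bond order. The two forming bonds have made 36% of their change in bond order on average. On the position of the saddle point along the path, the blind forecast that the transition state would be early holds: this is an early transition state.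

Next the frontier orbitals. Partner A has the HOMO of partner A at -6.3 eV at B3LYP-D3(BJ)/def2-SVP and the LUMO of partner A at -0.9 eV at B3LYP-D3(BJ)/def2-SVP. Partner B has the HOMO of partner B at -7.0 eV at B3LYP-D3(BJ)/def2-SVP and the LUMO of partner B at 0.3 eV at B3LYP-D3(BJ)/def2-SVP. Across the pair, the gap from the HOMO of partner A to the LUMO of partner B at B3LYP-D3(BJ)/def2-SVP, 6.6 eV, is larger than the gap from the HOMO of partner B to the LUMO of partner A at B3LYP-D3(BJ)/def2-SVP, 6.1 eV.

Energies come last. The setting, unless another is named: free energy (low modes after Grimme, 1 atm), ωB97M-V/def2-TZVP//B3LYP-D3(BJ)/def2-SVP, the gas phase, with a barrier measured from the separated molecules. I begin with the two ends of the step, and the calculation gives a reaction energy of -20.3 kcal/mol in free energy (low modes after Grimme, 1 atm) between the separate, relaxed molecules of the two sides at ωB97M-V/def2-TZVP//B3LYP-D3(BJ)/def2-SVP in the gas phase.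

What does it cost to bring the partners into the saddle-point geometry? The electronic distortion energy of partner A at B3LYP-D3(BJ)/def2-SVP in the gas phase, 14.4 kcal/mol, is larger than that of partner B, 6.2 kcal/mol. I write the balance down: the 14.4 kcal/mol of electronic energy to distort partner A, the 6.2 kcal/mol of electronic energy to distort partner B and the electronic interaction energy of -16.4 kcal/mol between them add up to the barrier of 4.2 kcal/mol in electronic energy above the separated molecules at B3LYP-D3(BJ)/def2-SVP in the gas phase.

One question remains, and I commit to answering it with the free energy. How high is the climb? The calculation puts it at a barrier of 25.9 kcal/mol in free energy (low modes after Grimme, 1 atm) above the separated molecules at ωB97M-V/def2-TZVP//B3LYP-D3(BJ)/def2-SVP in the gas phase. The blind forecast of 22.5 kcal/mol for the barrier in free energy (low modes after Grimme, 1 atm) above the separated molecules at ωB97M-V/def2-TZVP//B3LYP-D3(BJ)/def2-SVP in the gas phase came out 3.4 kcal/mol too low.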